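In `N#Cc1ccc(/[CH:3]=[O+:1]/[BH3-:4])cc1>>N#Cc1ccc([CH2:3][O:1][BH2:4])cc1` the bond H4-C3 has to be made and the bond B4-H4 has to be broken, and these two are the only bonds that the drawing shows appearing or vanishing. The step drawn here, read from left to right, is a hydride shift from boron to carbon in the Lewis adduct of a borane and a carbonyl compound.

The left side, `[BH3-:4]/[O+:1]=[CH:3]/c1ccc(C#N)cc1`, is the adduct of borane with a benzaldehyde that carries a cyano group. Its carbonyl oxygen, O1, is joined to the boron, B4, and is drawn with a formal positive charge. B4 is drawn with a formal negative charge and carries three hydrogens, one of which is the named H4. C3 is the carbonyl carbon: it is joined to O1 by a double bond, and it carries one hydrogen of its own and the benzene ring. That ring bears the cyano group para to C3, and this group is its sole substituent. The reacting atoms therefore make a chain, C3, O1, B4, H4, with the hydrogen at one end and the carbon at the other.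

The right side, `[BH2:4][O:1][CH2:3]c1ccc(C#N)cc1`, has the former H4 bonded to C3. C3 now has four neighbours, where the adduct gave it three: H4, its original hydrogen, the benzene ring and O1. C3-O1 drops to a single bond in the same step. B4 goes from four bonds to three, namely its two remaining hydrogens and O1, and O1 has two neighbours, C3 and B4. Neither O1 nor B4 bears a formal charge on this side, so the product is drawn as a neutral alkoxyborane with no charges anywhere. B4-O1 is drawn as a single bond on each side of the arrow, and the drawing alone records no change in it. The cyano group, the benzene ring and the two hydrogens that B4 retains appear on both sides with the same connections.

The two end structures say where H4 starts and where it finishes. How far has H4 travelled from B4 towards C3 at the saddle point of this step?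

Counted from the minimum at the reactant end of the path, the energies are electronic, at B3LYP-D3(BJ)/def2-SVP in the gas phase; how far a bond has come is measured by the share made of its change in Wiberg bond order from end to end of the path. 15.4 kcal/mol up to the saddle point, -34.0 kcal/mol from end to end of the path. The saddle point has H4-C3 at 2.03 Å (bond order 0.08) and B4-H4 at 1.25 Å (bond order 0.84). At the saddle point the two forming and breaking bonds have come 11% of their way on the mean; its class, 85 steps computed alike, has a median of 10%, with eight of ten from 4% to 14%: this step lies inside that span. Halved at the median of their reaction energies, -37.5 kcal/mol, these steps show a median of 12% at the saddle points of the more downhill half and of 10% in the other half: 2 points apart, the more downhill half the further along, but step by step the tie is weak (a correlation of -0.16 between reaction energy and progress; short of -0.50): in this class the two halves do not part clearly; this step is of the less downhill half. Three classes computed alike, in the order of their median reaction energies, each with that median and with the median of how far the bonds have come at its saddle points: this step's class, 85 steps: -37.5 kcal/mol, 10%; a Diels-Alder reaction of a 2-pyrone with an alkene, 32 steps: -13.6 kcal/mol, 40%; a 1,5-shift of an acyl group between the two oxygens of an enol ester of a 1,3-dicarbonyl compound, 175 steps: +0.3 kcal/mol, 50%. In this step's class the bonds have come within 6 points of the class's median in eight of ten or more of the steps: so much to allow for on a next step of the class. At the more reliable ωB97M-V/def2-TZVP the median reaction energy for the Diels-Alder reaction of a 2-pyrone with an alkene would be about -21 kcal/mol in place of -13.6 kcal/mol.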